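Start with the nitrile sulfide `CCC[C:6]#[N+:8][S-:7]`. A propyl chain sits on C6, and C6 is joined by a triple bond to N8. N8 is drawn with a plus sign and is bonded in turn to S7, which is drawn with a minus sign. The two outer atoms of this chain of three are C6 and S7, with N8 between them. The alkyne `c1ccc([C:1]#[CH:5])nc1` has its triple bond between C1 and C5. C1 bears a pyridine ring, joined through the ring carbon next to the ring nitrogen, and C5 bears a hydrogen.

The reaction as drawn is `CCC[C:6]#[N+:8][S-:7].c1ccc([C:1]#[CH:5])nc1>>CCC[c:6]1[n:8][s:7][cH:5][c:1]1-c1ccccn1`. Reading the labels across the arrow, C6 becomes bonded to C1, the carbon with the pyridine ring, and S7 becomes bonded to C5, the carbon with the hydrogen. Two bonds form, C6-C1 and S7-C5. The product as drawn holds a new five-membered ring, with the propyl chain and the pyridine ring on neighbouring carbons. C6 keeps its chain, C1 keeps its ring, C5 keeps its hydrogen, and N8 and S7 stay bonded to each other. No atom leaves, and every atom of the two reactants is found again in the product. C6-N8 and C1-C5 are drawn as triple bonds on the left and as bonds of the new ring on the right.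

The step drawn here, read from left to right, is a 1,3-dipolar cycloaddition of a nitrile sulfide to an alkyne.

How do the two gaps between the partners look along the path? To follow them, energies and bond strengths have to be put on a common footing. What follows is electronic energy at B3LYP-D3(BJ)/def2-SVP in the gas phase wherever nothing else is named, with each barrier counted from the complex of the two partners. Charges are IAO charges and bond orders are Wiberg bond orders in the IAO basis. The place to begin is the pair of gaps that are to become bonds. 24% into the stretch of the path in which the bonds change, the electronic energy at B3LYP-D3(BJ)/def2-SVP in the gas phase stands at 14.7 kcal/mol above the complex of the two partners; C6-C1 is 2.45 Å long (bond order 0.16), S7-C5 is 2.60 Å long (0.26).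

Where on the path does the transition state lie, and what does it cost to reach it? The transition state lies at 28% of the stretch of the path in which the bonds change. Judged by how far the bond changes have come, the transition state is early. The calculation finds a barrier in electronic energy above the complex of the two partners at B3LYP-D3(BJ)/def2-SVP in the gas phase that comes to 14.8 kcal/mol. Beside it stands a barrier in electronic energy above the complex of the two partners at ωB97M-V/def2-TZVP//B3LYP-D3(BJ)/def2-SVP in the gas phase that comes to 17.2 kcal/mol.

Do the two new bonds change together or one after the other? Along the path the bonds change in one stage. C6-C1 is half changed at 52% of the stretch of the path in which the bonds change, and S7-C5 is half changed at 50% of that stretch.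

What remains is the closing part of the stretch, with the same pair of atoms on each side of the new ring in view. 98% into the stretch of the path in which the bonds change, the electronic energy at B3LYP-D3(BJ)/def2-SVP in the gas phase stands at 55.7 kcal/mol below the complex of the two partners; C6-C1 is 1.49 Å long (bond order 1.14), S7-C5 is 1.87 Å long (1.12).

The point at 98% of that stretch is not the path's end: its energy stands 14.9 kcal/mol above the minimum at the product end of the path. The whole step comes out with a reaction energy of -70.6 kcal/mol in electronic energy between the minima at the two ends of the path at B3LYP-D3(BJ)/def2-SVP in the gas phase.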